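Which bonds change in this step, and what margin should I keep on its barrier?

Start with the drawing: `C[C:4]#[N+:5][C-:1](c1cccc(C#N)c1)[CH:3]=[CH2:7]>>C[C:4]1=[N:5][C:1](c2cccc(C#N)c2)=[CH:3][CH2:7]1`.

The step drawn here, read from left to right, is a 1,5-electrocyclisation of a C-vinyl nitrile ylide.

Look at what sits on the reacting atoms. C4 bears a methyl group and is joined to N5 by a triple bond, and N5 carries the formal positive charge. C1 carries the formal negative charge. Besides N5, it bears two groups: a phenyl ring with a cyano group in the meta position, and a vinyl group made of C3 and C7. C3 holds one hydrogen, and C7 is the methylene end of that vinyl group, holding two.

The new bond is C4-C7, between the methylene end and the carbon that bears the methyl group. In the same step C3-C7 drops to a single bond, C1-C3 rises to a double bond, and C4-N5 drops to a double bond. What is new in the product is a neutral five-membered ring, in which C7 is a ring methylene and C4 bears both C7 and the methyl group.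

In this class one molecule passes through the saddle point; its barriers here are measured from the reactant at its lowest located minimum, at B3LYP-D3(BJ)/def2-SVP, gas phase, on that level's own geometries and harmonic frequencies. The energy that vibrations keep at absolute zero, the zero-point energy, differs between starting point and saddle point: that difference is added to the electronic barrier. In electronic energy the barrier is 11.5 kcal/mol, with zero-point energy 11.0 kcal/mol: this step's correction comes to -0.5 kcal/mol. In the 73 steps counted for this class the median correction is -0.5 kcal/mol, four in five from -0.6 kcal/mol to -0.3 kcal/mol; this step's correction lies inside that range. A margin of 0.2 kcal/mol around the electronic barrier less 0.5 kcal/mol took in at least four in five of these steps: keep it for a further step. Applied here the rule yields 11.0 kcal/mol, the calculation 11.0 kcal/mol; that leaves 0.0 kcal/mol, which is inside the margin.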